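`[H]/N=[C:9](/C)[CH:5](C)[C-:4]=[NH2+:3]`

Methyl groups sit on C9 and on C5, two of the reacting carbons, in the reaction `[H]/N=[C:9](/C)[CH:5](C)[C-:4]=[NH2+:3]>>[H]/N=[C:9](C)\[C:4]([NH2:3])=[CH:5]/C`. A carbon-carbon bond forms, a carbon-carbon bond breaks, a carbon-carbon single bond becomes a double bond and a carbon-nitrogen double bond becomes a single bond: this step and the other members of its class, steps that start from one molecule, taken from a public data set and computed anew, share this pattern of bonds. Of a structure only the changing bonds, and which of them have an atom in common, decide on membership; 9 non-hydrogen atoms is the largest member's size. The backbone of the reactant runs from an imine nitrogen through C9, C5 and C4 to N3. C9 is the imine carbon: besides its methyl group, it bears a double bond to a nitrogen that carries one hydrogen. C5 is a saturated carbon with one hydrogen and a methyl group, and it links C9 to C4. C4 bears a formal negative charge and has C5 and N3 as its two neighbours. It is doubly bonded to N3, which carries two hydrogens and a formal positive charge, and the molecule as a whole is neutral. In the step, C9-C5 breaks and C4-C9 forms: the imine unit with its methyl group changes its point of attachment from C5 to the neighbouring C4. At the saddle point, C4, C5 and C9 form a three-membered ring, with N3 outside it. C4-N3 drops to a single bond, and C4-C5 rises to a double bond. The product is an uncharged enamine in which C4 bears an amino group, the imine carbon C9 and a double bond to C5. Measured from the minimum at the reactant end of the path, the two barriers share one level, B3LYP-D3(BJ)/def2-SVP, which also gave geometries and harmonic frequencies; the gas counts as ideal, 1 atm, 298.15 K; in this class one molecule passes through the saddle point. The Gibbs free energy of activation is the electronic barrier plus the changes in zero-point energy and thermal enthalpy, plus the entropy term, which is minus the temperature times the change in entropy. This step's barrier goes from 29.5 kcal/mol in electronic energy to 28.6 kcal/mol in free energy: by -0.9 kcal/mol. Counted over 114 of the class's steps, the correction has a median of -1.3 kcal/mol; the middle four fifths reach from -2.2 kcal/mol to -0.5 kcal/mol; the step told here lies inside that range. The rule to carry over: electronic barrier less 1.3 kcal/mol gives the barrier in free energy, within 0.9 kcal/mol for at least four in five counted steps. For this step the median correction gives 28.2 kcal/mol, the computed barrier 28.6 kcal/mol: a gap of 0.4 kcal/mol, inside the margin.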